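`[N-:6]=[N+:7]=[O:2].C[Si](C)(C)CC[C:8]#[CH:5]>>C[Si](C)(C)CC[c:8]1[n:6][n:7][o:2][cH:5]1`

`[N-:6]=[N+:7]=[O:2].c1ccc(CC[C:8]#[CH:5])cc1>>c1ccc(CC[c:8]2[n:6][n:7][o:2][cH:5]2)cc1`

Taken from left to right as drawn, each of the two reactions is a 1,3-dipolar cycloaddition of nitrous oxide to an alkyne.

The single change between the two structures is one group: the (trimethylsilyl)methyl member carries a methylene carbon bonded to a silicon atom with three methyl groups, and the benzyl member carries a methylene carbon bonded to a phenyl ring. On the left-hand side of each reaction stand two molecules: nitrous oxide, with the atom chain N6, N7, O2, and an alkyne whose triple bond joins C5, which bears hydrogen, to C8, which bears the chain with the group. On the right-hand side stands one molecule, with a five-membered ring that runs from C8 through N6, N7, O2 and C5 back to C8. The right-hand side has two bonds that the left-hand side has not: O2-C5 and N6-C8 form. Gone are the triple bond C5-C8 and the double bonds O2-N7 and N7-N6 as drawn; these three atom pairs remain bonded as neighbours in the ring. The positive formal charge on N7 and the negative one on N6 are gone too. On both sides of each reaction, the changed group is bonded to a methylene carbon that is itself bonded to C8. It thus stands on no atom whose bonds change and next to none, but further off.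

Reaction energies are ranked with their signs, the more negative being the lower, and not ranked at 1.0 kcal/mol or less apart; the structures of reactants and products were optimised once, at B3LYP-D3(BJ)/def2-SVP, and their harmonic frequencies come from that level too; one definition serves both members: right-hand side less left-hand side, taken between the separate, relaxed molecules of the two sides; only the kind of energy changes; level and medium stay B3LYP-D3(BJ)/def2-SVP and the gas phase; each free energy is that of ideal gases at 1 atm and 298.15 K; a product that is one molecule has less free motion than the two reactants had, and only the free energy counts that loss of entropy.

The reaction energies in electronic energy are -46.0 kcal/mol (the (trimethylsilyl)methyl member) and -46.0 kcal/mol (the benzyl member): to the tenth the two values agree, too close to call.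

The (trimethylsilyl)methyl member has a reaction energy of -30.1 kcal/mol in free energy, the benzyl member one of -31.3 kcal/mol; the benzyl member's reaction energy is the lower of the two, by 1.2 kcal/mol.

Subtracting the (trimethylsilyl)methyl member's reaction energy from the benzyl member's gives the energy of a formal exchange: the benzyl member's reaction forwards, the (trimethylsilyl)methyl member's backwards.

From electronic energy to free energy, +15.9 kcal/mol is the shift of the (trimethylsilyl)methyl member's reaction energy and +14.7 kcal/mol that of the benzyl member's; the difference between the two changes by 1.2 kcal/mol, from 0.0 kcal/mol to -1.2 kcal/mol.

The count for this class covers 30 pairs built from 31 reactions: the median shift of a reaction energy is 14.7 kcal/mol in size, the median change of a difference 0.3 kcal/mol; eight in ten differences change by 0.6 kcal/mol or less; a lower member can be named in electronic energy in 13 pairs: in free energy the same member is lower in 12, the other in none, and the call is too close in 1; the pairs counted for the class include this pair.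

Given a further pair from this class, the difference in electronic energy serves as the estimate in free energy, to within 0.6 kcal/mol eight times out of ten; the lower member stays the lower in 12 of 13 pairs that can be ranked; single reaction energies are shifted at least twice as much, 14.7 kcal/mol against 0.3 kcal/mol in the median; what is measured is the change of the kind of energy, not the error of the harmonic treatment.

This pair: a change of 1.2 kcal/mol in the difference, outside the 0.6 kcal/mol that covers eight pairs in ten; in electronic energy no lower member can be named, while in free energy the benzyl member lies lower.

How often such an estimate holds was counted on some computed cases of the class; for further cases it may hold less often.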